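A: The forecaster saw only the structures and the bonds that change; it saw no number of the calculation. The step as drawn is `N#Cc1ccc([C@H:4]([F:1])[CH2:2][SiH3:3])cc1>>N#Cc1ccc([CH:4]=[CH2:2])cc1.[F:1][SiH3:3]`.

B: What can be read off that drawing?

A: C4 bears F1 and the aryl ring, and the ring carries a cyano group para to C4. C2 is a methylene end joined to Si3. Si3-F1 forms, Si3-C2 breaks and C4-F1 breaks, and C2-C4 rises to a double bond. The products are the alkene `C=Cc1ccc(C#N)cc1` and `F[SiH3]`.

A: As drawn, from left to right, this step is a four-centre beta-elimination of a 2-substituted ethylsilane.

B: Then how did the forecaster get from those structures to a barrier?

A: The forecaster reasoned that silicon on C2 should stabilize positive charge building at C4, and that this should make the fluorine willing to leave. The aryl ring on C4 would normally add to that help. The forecaster reasoned that the para cyano group would weaken this help and should raise the barrier. The forecaster expected a strongly energy-releasing step, and it reasoned that the cyclic arrangement of the reacting atoms would still keep the barrier up. The forecaster assumed that no solvent would stabilize the separating charge.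

B: And the lengths at the saddle point?

A: The forecaster reasoned that silicon would readily accept a fifth partner, and that Si3-C2 would be only moderately stretched. The forecaster expected C4-F1 to be stretched by the departure of the fluorine.

B: What look of the transition state came out of all that?

A: The forecaster concluded that the transition state would be central, with the geometry roughly midway.

B: Now to the optimised structures. What happens at Si3-C2?

A: The reactant has an Si3-C2 distance of 1.90 Å at the reactant end of the path, and the saddle point has an Si3-C2 distance of 2.08 Å at the transition state. The forecast of 2.20 Å for Si3-C2 came out 0.12 Å too long, which counts as a hit.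

B: And the bond to the leaving fluorine?

A: C4-F1 starts from a C4-F1 distance of 1.39 Å at the reactant end of the path and reaches a C4-F1 distance of 1.92 Å at the transition state. The forecast of 2.00 Å for C4-F1 came out 0.08 Å too long, which counts as a hit.

B: What about the contact between silicon and fluorine?

A: The saddle point holds an Si3-F1 distance of 1.88 Å, and the path ends with an Si3-F1 distance of 1.63 Å at the product end of the path.

B: What do the atoms that meet carry?

A: Charges are IAO charges and bond orders are Wiberg bond orders in the IAO basis, at B3LYP-D3(BJ)/def2-SVP. F1 moves from -0.32 e on F1 at the reactant end of the path to -0.51 e on F1 at the transition state. Si3 moves from 0.62 e on Si3 at the reactant end of the path to 0.78 e on Si3 at the transition state.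

B: How far has each bond come at the saddle point?

A: The structure carries a bond order of 0.35 for Si3-F1, a bond order of 0.58 for Si3-C2 and a bond order of 0.30 for C4-F1. Between the two carbons stands a bond order of 1.28 for C2-C4. The bond order of Si3-C2 at the transition state, 0.58, is larger than that of C4-F1, 0.30.

B: And as a share of the whole change?

A: Si3-F1 has made 49% of its change in bond order at the transition state. Si3-C2 has made 37% of its change in bond order, and C4-F1 has made 66% of its change in bond order. At the transition state, Si3-C2 is less advanced than C4-F1.

B: Does that give a shape to the path?

A: The path runs in one stage, and along the path C4-F1 changes before Si3-C2. On average the three forming and breaking bonds stand at 51% of their change in bond order at the transition state. The blind forecast that the transition state would be central holds: this is a central transition state.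

B: That leaves the energies. What does the step as a whole give?

A: What follows is enthalpy at ωB97M-V/def2-TZVP on geometries from B3LYP-D3(BJ)/def2-SVP in the gas phase, with each barrier counted from the minimum at the reactant end of the path, wherever nothing else is named. The two ends of the step stand at a reaction energy of -19.1 kcal/mol between the minima at the two ends of the path, in enthalpy at ωB97M-V/def2-TZVP//B3LYP-D3(BJ)/def2-SVP in the gas phase.

B: What does a continuum around the molecule do to the climb?

A: At B3LYP-D3(BJ)/def2-SVP, in electronic energy, the SMD (solvation model based on density) continuum model of acetonitrile in place of the gas phase lowers the barrier, counted from the reactant at its lowest located minimum, by 3.7 kcal/mol. At B3LYP-D3(BJ)/def2-SVP, in electronic energy, the SMD (solvation model based on density) continuum model of toluene in place of the gas phase lowers the barrier, counted from the reactant at its lowest located minimum, by 1.6 kcal/mol.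

B: And how high is the climb across the methods?

A: With the saddle point and the minima on both sides kept as optimised at B3LYP-D3(BJ)/def2-SVP, the barrier in enthalpy above the minimum at the reactant end of the path in the gas phase comes to 31.4 kcal/mol at B3LYP-D3(BJ)/def2-SVP, 26.6 kcal/mol at B3LYP-D3(BJ)/def2-TZVP, 33.8 kcal/mol at PBE0-D3(BJ)/def2-SVP, 33.2 kcal/mol at ωB97X-D/6-311+G(d,p) and 29.6 kcal/mol at ωB97M-V/def2-TZVP. The blind forecast of 34.0 kcal/mol for the barrier in enthalpy above the minimum at the reactant end of the path at ωB97M-V/def2-TZVP//B3LYP-D3(BJ)/def2-SVP in the gas phase came out 4.4 kcal/mol too high.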